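The question: for the step `C[CH:1]=[N+:6]=[N-:2].C/[CH:9]=[CH:4]/C1CCC1>>C[C@H:1]1[N:6]=[N:2][C@H:9](C)[CH:4]1C1CCC1`, how high is the barrier, how long are the two forming bonds at the transition state, and where on the path does that transition state lie? The forecaster could see the structures, the bonds that change, the level and the medium, and it could see no number of the calculation.

The step drawn here, read from left to right, is a 1,3-dipolar cycloaddition of a diazo compound to an alkene. Partner A is `C[CH:1]=[N+:6]=[N-:2]`, which bears C1, N2 and N6, and partner B is `C/[CH:9]=[CH:4]/C1CCC1`, which bears C4 and C9. In partner A, C1 carries a methyl group and stands at one end of a chain of three atoms, with N6 in the middle and N2 at the other end. N6 bears the formal positive charge and N2 the formal negative charge. In partner B, the alkene carbon C9 carries a methyl group and the alkene carbon C4 carries a cyclobutyl group. The bonds C1-C4 and N2-C9 form, and the drawn product holds a ring of five atoms: C1, N6, N2, C9 and C4. C4-C9 and C1-N6 each drop to a single bond as drawn.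

The forecaster reasoned that the diazo compound would act as the dipole in one concerted event. The forecaster thought that trading two weak pi bonds for two new sigma bonds would release a large amount of energy. It concluded that the transition state would be early, with both new bonds still long. The forecaster pictured C1 as the nucleophilic end of the dipole, and it expected C1-C4 to be the more advanced of the forming bonds. It expected N2-C9 to stay noticeably longer than C1-C4. The forecaster judged that neither alkene substituent was electron-withdrawing, and it inferred that the alkene would be a sluggish partner. This unactivated alkene should raise the barrier noticeably above what a terminal alkene would give.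

Now the energies. The setting, unless another is named: electronic energy, ωB97M-V/def2-TZVP//B3LYP-D3(BJ)/def2-SVP, the gas phase, with a barrier measured from the separated molecules. In the calculation, with the saddle point and the minima on both sides kept as optimised at B3LYP-D3(BJ)/def2-SVP, the barrier in electronic energy above the separated molecules in the gas phase comes to 13.7 kcal/mol at B3LYP-D3(BJ)/def2-SVP, 21.2 kcal/mol at B3LYP/6-31G(d), 15.2 kcal/mol at M06-2X/6-31G(d), 15.2 kcal/mol at PBE0-D3(BJ)/def2-TZVP and 17.2 kcal/mol at ωB97M-V/def2-TZVP. The blind forecast of 21.0 kcal/mol for the barrier in electronic energy above the separated molecules at ωB97M-V/def2-TZVP//B3LYP-D3(BJ)/def2-SVP in the gas phase lies 3.8 kcal/mol over the calculated value. A continuum medium comes next. At B3LYP-D3(BJ)/def2-SVP, in electronic energy, the SMD (solvation model based on density) continuum model of acetonitrile in place of the gas phase moves the barrier, counted from the separated molecules, by 0.7 kcal/mol: the two values count as about the same. At B3LYP-D3(BJ)/def2-SVP, in electronic energy, the SMD (solvation model based on density) continuum model of toluene in place of the gas phase moves the barrier, counted from the separated molecules, by 0.8 kcal/mol: the two values count as about the same. For the step as a whole, the calculation finds a -41.2 kcal/mol reaction energy in electronic energy between the separate, relaxed molecules of the two sides at ωB97M-V/def2-TZVP//B3LYP-D3(BJ)/def2-SVP in the gas phase.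

Then the geometry. The optimised saddle point has C1-C4 measuring 2.30 Å at the transition state, and the forecast of 2.25 Å for C1-C4 is 0.05 Å shorter than the calculated value and counts as a hit. On the nitrogen side the same structure has N2-C9 measuring 2.25 Å; the forecast of 2.50 Å for N2-C9 is 0.25 Å longer than the calculated value. The finished ring has C1-C4 measuring 1.55 Å at the product end of the path and N2-C9 measuring 1.49 Å.

The last part of the question concerns the bonding at the saddle point. Charges are IAO charges and bond orders are Wiberg bond orders in the IAO basis, at B3LYP-D3(BJ)/def2-SVP. The forming bonds show a C1-C4 bond order of 0.33 at the transition state and an N2-C9 bond order of 0.30. Within the reacting atoms the same structure has a C1-N6 bond order of 1.28, a C4-C9 bond order of 1.56 and an N6-N2 bond order of 2.26. C1-C4 has covered 34% of the way to its product bond order, and N2-C9 has covered 31% of the way to its product bond order. The two forming bonds have made 32% of their change in bond order on average. Along the path the bonds change in one stage. On the place of the saddle point along the path, the blind forecast that the transition state would be early holds: the transition state is early.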